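`[H]/N=[CH:4]\[CH:1](C)/[CH:3]=[N:6]/C`

Student: How high is the barrier when C4 moves from C1 over to N6 in this molecule, and what does the saddle point look like?

Let us begin with what the forecaster could see, and what not. It had the two drawn structures, the reactant `[H]/N=[CH:4]\[CH:1](C)/[CH:3]=[N:6]/C` and the product `[H]/N=[CH:4]\[N:6](C)/[CH:3]=[CH:1]\C`, together with the bonds that change, the method and the medium. It saw no energy, no length and no bond order. From the drawings anyone can read the following. C4 carries the terminal imine group and is joined to C1, a carbon that also bears a methyl group. C1 is joined to C3, and C3 is doubly bonded to N6, which bears a methyl group of its own. In the product C4 sits on N6. N6-C4 forms and C4-C1 breaks. C3-C1 rises to a double bond, and N6-C3 drops to a single bond. The reacting atoms C1, C3, N6 and C4 make up a ring of four atoms at the transition state.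

Now the reasoning toward the guesses. The forecaster reasoned that a shift of one atom across a fragment of three atoms should be costly, since the migrating carbon would have to bond partly to both ends at once. It thought that the orbital phasing of such a shift would be unfavourable. The forecaster argued that the unsaturation on C4 and the lone pair on N6 should soften the cost compared with a plain alkyl shift. The forecaster concluded that the barrier would be high but should stay below that of an alkyl shift. On the geometry, the forecaster reasoned that closing the small ring should keep both partial bonds long and alike in length. It expected a transition state that would be central.

Then the calculation, one item at a time, geometry before energy. The migrating carbon starts with C4-C1 at 1.52 Å at the reactant end of the path. At the saddle point the optimised structure has C4-C1 at 2.22 Å at the transition state. On this breaking bond, the forecast of 2.05 Å for C4-C1 came out 0.17 Å too short. The new bond comes next, and the same structure shows N6-C4 at 2.02 Å. The forecast of 1.95 Å for N6-C4 came out 0.07 Å too short, which counts as a hit. Once the shift is complete, the path ends with N6-C4 at 1.39 Å at the product end of the path. The motion across the saddle point belongs to a single imaginary frequency of 512i cm-1.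

How far has each bond come at that point? A word on the measures used: the bond orders are of Wiberg's kind, in the IAO basis and the charges are IAO charges, at B3LYP-D3(BJ)/def2-SVP. By these measures C4-C1 stands at 76% of its change in bond order at the transition state, while N6-C4 stands at 26% of its change in bond order. Averaging them, on average the two forming and breaking bonds stand at 51% of their change in bond order. As to where the saddle point lies along the path, the blind forecast that the transition state would be central holds: the saddle point is central.

Finally your question about the height. The convention for the energies is this: what follows is electronic energy at ωB97M-V/def2-TZVP on geometries from B3LYP-D3(BJ)/def2-SVP in the gas phase wherever nothing else is named, with each barrier counted from the minimum at the reactant end of the path. Three methods were applied to the same geometries, and with the saddle point and the minima on both sides kept as optimised at B3LYP-D3(BJ)/def2-SVP, the barrier in electronic energy above the minimum at the reactant end of the path in the gas phase comes to 69.7 kcal/mol at B3LYP-D3(BJ)/def2-SVP, 71.4 kcal/mol at M06-2X/def2-TZVP and 74.3 kcal/mol at ωB97M-V/def2-TZVP. For the height of the climb, the blind forecast of 44.0 kcal/mol for the barrier in electronic energy above the minimum at the reactant end of the path at ωB97M-V/def2-TZVP//B3LYP-D3(BJ)/def2-SVP in the gas phase came out 30.3 kcal/mol too low.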